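How do I read this step, `CC(=O)N(C)[C@H:5](C)[CH2:3][N+:9](C)(C)[O-:7]>>CC(=O)N(C)[C:5](C)=[CH2:3].C[N:9](C)[OH:7]`: which bonds are made and which are broken?

One bond has to be made, H5-O7, and two have to be broken, H5-C5 and C3-N9. As drawn, from left to right, this step is a Cope elimination. Take the reactant, `CC(=O)N(C)[C@H:5](C)[CH2:3][N+:9](C)(C)[O-:7]`, atom by atom. N9 carries two methyl groups, O7 and C3, and the drawing gives it a formal positive charge. O7 is bound to N9 alone and carries a formal negative charge, which makes the molecule an amine oxide. C3 is a methylene group between N9 and C5. C5 has four partners: C3, H5, a methyl group and the nitrogen of an acetamide group, and that nitrogen bears a methyl group of its own. The drawing gives C5 a defined configuration.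

H5 passes from C5 to O7, and the molecule comes apart between C3 and N9. Two molecules stand on the product side. The first, `[CH2:3]=[C:5](C)N(C)C(C)=O`, is an alkene: C5-C3 rises to a double bond, C3 is a methylene end, and C5 has three partners, with its configuration gone. The second, `C[N:9](C)[OH:7]`, is a hydroxylamine, with the former H5 on O7, and both formal charges are gone.

By reaction energy is meant the difference between the separate, relaxed molecules of the two sides; only the level of the energy changes: the geometries are those of B3LYP-D3(BJ)/def2-SVP; the energies are electronic, in the gas phase. This step's reaction energy reads -2.3 kcal/mol at B3LYP/def2-SVP and 5.3 kcal/mol at B3LYP-D3(BJ)/def2-SVP: the reaction energy shifts by +7.6 kcal/mol; so the reaction energy changes sign with the level. Within the class, over 61 counted steps, the median shift is +8.2 kcal/mol and eight of ten fall between +6.5 kcal/mol and +10.3 kcal/mol; among those counted, this step lies inside that span. Given a further step of the class, the class's rule gives its reaction energy at B3LYP-D3(BJ)/def2-SVP as the one at B3LYP/def2-SVP plus 8.2 kcal/mol; the margin is 2.1 kcal/mol (how far the span above reaches from its median); such a margin covers the move from one level to the other and says nothing of the error left at the second. For this step the rule yields -2.3 kcal/mol plus 8.2 kcal/mol, that is 5.9 kcal/mol; the calculation at B3LYP-D3(BJ)/def2-SVP has 5.3 kcal/mol; 0.6 kcal/mol apart, inside the margin.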